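`N#CC[C@H:2]1[CH:8]=[CH:7][CH2:9][S:1]1(=O)=O`

Take the two carbons bonded to sulfur, and tell me what you find on each of them. What sits on C2? A cyanomethyl group and one hydrogen, and C2 is a stereocentre as drawn. And on C9? Two hydrogens: a methylene carbon. You can now look at the whole step as drawn: `N#CC[C@H:2]1[CH:8]=[CH:7][CH2:9][S:1]1(=O)=O>>N#CC/[CH:2]=[CH:8]\[CH:7]=[CH2:9].O=[S:1]=O`. As drawn, from left to right, this step is a cheletropic loss of sulfur dioxide from a 3-sulfolene to a diene. On the left stands one molecule, `N#CC[C@H:2]1[CH:8]=[CH:7][CH2:9][S:1]1(=O)=O`, a ring of five atoms, S1, C2, C8, C7 and C9, with two oxygens on the sulfur and a double bond between C8 and C7. On the right stand two molecules. One is the open-chain diene `[CH2:9]=[CH:7]/[CH:8]=[CH:2]\CC#N`, with its four chain carbons in the order C2, C8, C7, C9 and the cyanomethyl group on C2. The other is sulfur dioxide, `O=[S:1]=O`. Which bonds are gone? C2-S1 and C9-S1 break. And what is new on the product side? C2-C8 rises to a double bond, C7-C9 rises to a double bond, and C8-C7 drops to a single bond. The double bond between C2 and C8 is drawn cis, with the cyanomethyl group and C7 on the same side. On the right, C2 is no stereocentre, and C9 is a methylene end. By reaction energy is meant the difference between the separate, relaxed molecules of the two sides; both levels are run on one set of geometries, from B3LYP-D3(BJ)/def2-SVP; electronic energies in the gas phase are used throughout. The reaction energy of this step is 8.7 kcal/mol at B3LYP-D3(BJ)/def2-SVP, 12.1 kcal/mol at B3LYP-D3(BJ)/def2-TZVP, a shift of +3.4 kcal/mol. Over 493 counted steps of this class, the median shift is +4.1 kcal/mol, with eight of ten between +2.3 kcal/mol and +5.6 kcal/mol; this step is among those counted and lies inside that span. For a further step of this class, add 4.1 kcal/mol to the value at B3LYP-D3(BJ)/def2-SVP, and the result estimates that step's reaction energy at B3LYP-D3(BJ)/def2-TZVP, with a margin of 1.8 kcal/mol, that span's farthest reach from its median; such a margin covers the move from one level to the other and says nothing of the error left at the second. Worked on this step, 8.7 kcal/mol plus 4.1 kcal/mol makes 12.8 kcal/mol; at B3LYP-D3(BJ)/def2-TZVP the calculation gives 12.1 kcal/mol; the difference, 0.7 kcal/mol, is inside the margin.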